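`C1CC1[N+:9](=[CH2:8])[O-:5].CCC[C:6]#[C:1]C`

Two bonds have to be made, C8-C6 and O5-C1, in `C1CC1[N+:9](=[CH2:8])[O-:5].CCC[C:6]#[C:1]C>>CCC[C:6]1=[C:1](C)[O:5][N:9](C2CC2)[CH2:8]1`. Both join one partner to the other. As drawn, from left to right, this step is a 1,3-dipolar cycloaddition of a nitrone to an alkyne.

I start with the nitrone. C8 is its methylene end, double-bonded to N9. N9 carries the formal positive charge and the cyclopropyl ring. O5 is bonded to N9 and carries the formal negative charge. So the nitrone offers a chain of three atoms: C8, N9, O5. Now the alkyne. C1 and C6 are joined by the triple bond. C1 carries the methyl group. C6 carries the propyl chain.

I match these ends against the product. C8 is bonded to C6 there, and O5 to C1. So a ring of five atoms closes: C6, C1, O5, N9, C8. It holds one oxygen, one nitrogen and three carbons. C8-N9 is drawn double in the nitrone and drops to a single bond in the ring. C6-C1 is drawn triple in the alkyne and double in the ring. N9-O5 is drawn single on both sides. In the product N9 and O5 carry no formal charge. The cyclopropyl ring stays on N9, the methyl group on C1 and the propyl chain on C6. That is my atom map, and I commit to it.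

Heights and distances have to come from the calculation. Unless something else is named, barriers are counted from the complex of the two partners and given in electronic energy, in the gas phase, at B3LYP-D3(BJ)/def2-SVP. The charges are IAO charges and the bond orders are of Wiberg's kind, in the IAO basis.

I look at C8-C6 and O5-C1. The point at 2% of the stretch of the path in which the bonds change has an electronic energy at B3LYP-D3(BJ)/def2-SVP in the gas phase of 9.3 kcal/mol above the complex of the two partners, with 2.66 Å for C8-C6 (bond order 0.06), 2.55 Å for O5-C1 (0.05).

Where does the transition state lie? The transition state is reached at 42% of the stretch of the path in which the bonds change.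

How high does that saddle point stand? The calculation gives a 17.5 kcal/mol barrier in electronic energy above the complex of the two partners at B3LYP-D3(BJ)/def2-SVP in the gas phase. Right beside it I put a 20.4 kcal/mol barrier in electronic energy above the complex of the two partners at ωB97M-V/def2-TZVP//B3LYP-D3(BJ)/def2-SVP in the gas phase.

How far have the two forming bonds come there? At the transition state the two forming bonds stand, on average, at 32% of their change in bond order; under 40% counts as early and over 60% as late, so it is early; the per cent of the stretch measures something else, the place on the way. Along the path the bonds change in one stage.

I look again at C8-C6 and O5-C1. The point at 74% of the stretch of the path in which the bonds change has an electronic energy at B3LYP-D3(BJ)/def2-SVP in the gas phase of 0.9 kcal/mol below the complex of the two partners, with 1.69 Å for C8-C6 (bond order 0.85), 1.84 Å for O5-C1 (0.68). At 74% of that stretch the path is not yet at its end: the energy there lies 35.9 kcal/mol above the minimum at the product end of the path. The step comes with a -36.8 kcal/mol reaction energy in electronic energy between the minima at the two ends of the path at B3LYP-D3(BJ)/def2-SVP in the gas phase.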